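`O=[C:9]([N:1]=[N+:2]=[N-:7])[C:8]1(c2ccc(Cl)cc2)CC1`

A: Take the carbonyl carbon C9. It carries an oxygen, C8 and the azide chain, which is attached through N1. The chain runs N1, N2, N7, with a formal plus charge on N2 and a formal minus charge on N7. C8 is a member of a three-membered ring, the other two ring atoms being methylene carbons, and it also bears a para-chlorophenyl group. The reaction as drawn is `O=[C:9]([N:1]=[N+:2]=[N-:7])[C:8]1(c2ccc(Cl)cc2)CC1>>[N:7]#[N:2].O=[C:9]=[N:1][C:8]1(c2ccc(Cl)cc2)CC1`.

B: Name the step for me.

A: As drawn, from left to right, this step is a Curtius rearrangement.

B: Which bonds must change to get from the left side to the right?

A: C8 has to give up C9 and take N1, so C8-C9 breaks and C8-N1 forms. N1-N2 breaks as well, and N2 leaves with N7 as dinitrogen. C9-N1 rises to a double bond, and N2-N7 to a triple bond. The ring and the para-chlorophenyl group stay on C8 in the drawn product.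

B: Three questions, then. How high is the barrier? Where along the path does the transition state lie? And do C8-N1, C8-C9 and N1-N2 change together or one after the other?

A: Let us walk the path. Energies are given in electronic energy at B3LYP-D3(BJ)/def2-SVP in the gas phase, unless something else is named, and a barrier is counted from the minimum at the reactant end of the path. By bond order is meant the Wiberg bond order in the IAO basis, by charge the IAO charge.

B: Begin near the start of the stretch. Where do the atoms around C8 and N1 stand?

A: Look at the gap between C8 and N1, and at the two bonds that are to break. 1% into the stretch of the path in which the bonds change, the electronic energy at B3LYP-D3(BJ)/def2-SVP in the gas phase stands at 13.3 kcal/mol above the minimum at the reactant end of the path; C8-N1 is 2.40 Å long (bond order 0.02), C8-C9 is 1.53 Å long (0.92), N1-N2 is 1.36 Å long (1.30).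

B: Now the top of the climb. Where is it, and how high?

A: The transition state lies at 22% of the stretch of the path in which the bonds change, and judged by how far the bond changes have come, the transition state is early. The calculation finds a barrier in electronic energy above the minimum at the reactant end of the path at B3LYP-D3(BJ)/def2-SVP in the gas phase that comes to 37.0 kcal/mol. Beside it stands a barrier in electronic energy above the minimum at the reactant end of the path at ωB97M-V/def2-TZVP//B3LYP-D3(BJ)/def2-SVP in the gas phase that comes to 29.6 kcal/mol.

B: At that saddle point, how does N1-N2 stand against the two bonds at C8?

A: N1-N2 is further along than C8-N1 at the transition state, and N1-N2 is further along than C8-C9 at the transition state.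

B: And over the whole stretch, together or one after the other?

A: Along the path the bonds change in one stage. Along the path N1-N2 changes before C8-C9, and along the path C8-N1 lags behind N1-N2. On the scale of the stretch, N1-N2 is half changed at 16% of the stretch of the path in which the bonds change, C8-C9 is half changed at 43% of that stretch, and C8-N1 is half changed at 48% of that stretch.

B: Go on past the transition state. What holds C8 there, N1 or C9?

A: Read the two bonds at C8 again, and the distance from N1 to N2. 76% into the stretch of the path in which the bonds change, the electronic energy at B3LYP-D3(BJ)/def2-SVP in the gas phase stands at 15.3 kcal/mol below the minimum at the reactant end of the path; C8-N1 is 1.56 Å long (bond order 0.81), C8-C9 is 1.98 Å long (0.12), N1-N2 is 2.58 Å long (0.01). At 76% of that stretch the path is not yet at its end: the energy there lies 29.4 kcal/mol above the minimum at the product end of the path. The step has a reaction energy of -44.7 kcal/mol in electronic energy between the minima at the two ends of the path at B3LYP-D3(BJ)/def2-SVP in the gas phase. With the geometries unchanged, a better level, ωB97M-V/def2-TZVP, gives this step a reaction energy of -52.5 kcal/mol.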